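`CC(=O)/[CH:8]=[N+:9](/C)[O-:3].COC(=O)CC[C:1]#[CH:7]>>COC(=O)CC[C:1]1=[CH:7][C@H:8](C(C)=O)[N:9](C)[O:3]1`

`CC(=O)/[CH:8]=[N+:9](/C)[O-:3].CC(=O)OCC[C:1]#[CH:7]>>CC(=O)OCC[C:1]1=[CH:7][C@H:8](C(C)=O)[N:9](C)[O:3]1`

The two reactions drawn here belong to one class: read from left to right, each is a 1,3-dipolar cycloaddition of a nitrone to an alkyne.

Both reactions start from the same nitrone. In it, C8 carries a hydrogen and an acetyl group and is doubly bonded to N9; N9 carries a methyl group and a formal positive charge; and O3, singly bonded to N9, carries the formal negative charge. Each partner is a terminal alkyne: C7 carries a hydrogen, and C1, triply bonded to C7, carries a methylene group. In both reactions two bonds form, C8-C7 and O3-C1, and no bond breaks. In the same step C8-N9 drops to a single bond and C7-C1 drops to a double bond. The one group that differs stands on the methylene carbon bonded to C1, which places it one carbon away from the reacting atoms. In the (methoxycarbonyl)methyl member, that carbon bears a (methoxycarbonyl)methyl group, a methylene bonded to the carbonyl carbon of a methyl ester. In the acetoxymethyl member, it bears an acetoxymethyl group, a methylene bonded to the oxygen of an acetate ester. Each product is a five-membered ring of O3, N9, C8, C7 and C1 with no formal charges and a ring double bond between C7 and C1. Its C8 is a stereocentre, and its C1 carries the side chain.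

A barrier means, for both members, the height above the separated molecules; one set of geometries, from B3LYP-D3(BJ)/def2-SVP, serves both levels; electronic energy and the gas phase apply to every barrier here; at 1.0 kcal/mol or less a gap counts as too close to call. The barriers at B3LYP-D3(BJ)/def2-SVP are 5.6 kcal/mol for the (methoxycarbonyl)methyl member and 4.2 kcal/mol for the acetoxymethyl member: the acetoxymethyl member has the lower barrier, by 1.4 kcal/mol. At B3LYP-D3(BJ)/def2-TZVP the calculation gives 11.4 kcal/mol for the (methoxycarbonyl)methyl member and 10.1 kcal/mol for the acetoxymethyl member: the two lie 1.3 kcal/mol apart, and the acetoxymethyl member has the lower barrier. The barriers move by +5.8 kcal/mol for the (methoxycarbonyl)methyl member and by +5.9 kcal/mol for the acetoxymethyl member between B3LYP-D3(BJ)/def2-SVP and B3LYP-D3(BJ)/def2-TZVP; taken as the acetoxymethyl member's barrier less the (methoxycarbonyl)methyl member's, the gap is -1.4 kcal/mol at B3LYP-D3(BJ)/def2-SVP and -1.3 kcal/mol at B3LYP-D3(BJ)/def2-TZVP, a move of 0.1 kcal/mol. Over 438 counted pairs, made of 420 reactions of this class, barriers move by 4.9 kcal/mol in the median, gaps by 0.4 kcal/mol, each taken without its sign; in eight of ten pairs the gap moves by 0.8 kcal/mol at most; of the 285 pairs whose gap is called at B3LYP-D3(BJ)/def2-SVP, the order at B3LYP-D3(BJ)/def2-TZVP is the same in 253, the reverse in none and too close to call in 32; this pair is among those counted. As for a further pair of this class, what the gap is at B3LYP-D3(BJ)/def2-SVP serves as the estimate at B3LYP-D3(BJ)/def2-TZVP, and eight of ten stay within 0.8 kcal/mol of that; a single barrier is another matter: its median move, 4.9 kcal/mol, is at least twice the gap's, 0.4 kcal/mol; none of these numbers says how accurate either level is. Here the gap moves by 0.1 kcal/mol, which is within the allowance of 0.8 kcal/mol; the pair's order holds: the acetoxymethyl member has the lower barrier at B3LYP-D3(BJ)/def2-SVP and at B3LYP-D3(BJ)/def2-TZVP.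

How often such an estimate holds was counted on some computed cases of the class; for further cases it may hold less often.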